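`CC(C)(C)[N:6]=[N+:1]=[N-:3].C[C:2]#[C:5]Br>>CC(C)(C)[n:6]1[n:1][n:3][c:2](C)[c:5]1Br`

`Fc1cccc([N:6]=[N+:1]=[N-:3])c1.C[C:2]#[C:5]Br>>C[c:2]1[n:3][n:1][n:6](-c2cccc(F)c2)[c:5]1Br`

Taken from left to right as drawn, the one reaction is a 1,3-dipolar cycloaddition of an azide to an alkyne and so is the other.

Single change between the two: the group on N6, which is tert-butyl in the tert-butyl member and 3-fluorophenyl in the 3-fluorophenyl member. Left-hand side of each: two separate molecules, the azide with its chain N6, N1, N3, formally positive at N1 and negative at N3, and the alkyne, with a methyl group on C2 and bromine on C5. Right-hand side of each: one molecule, a five-membered ring running N6, N1, N3, C2, C5, with no formal charges. New on the right: N6-C5 and N3-C2, the two bonds that close the ring. Nothing drawn on the left is cut apart, but the drawn azide double bonds N6-N1 and N1-N3 and the triple bond C5-C2 are gone, all three now ring bonds. Where the changed group sits: directly on N6, an atom whose bonds change, on the left as the azide's end atom, on the right as a ring atom next to C5. In the 3-fluorophenyl member the attachment point is a carbon of the phenyl ring, and the fluorine stands further off, two ring bonds away from that carbon.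

Neither the kind of energy nor the level changes: each number is an electronic reaction energy at B3LYP-D3(BJ)/def2-SVP; the same structures, those optimised in the gas phase, are used in both media; a difference of 1.0 kcal/mol or less is too close to call; above that, the lower reaction energy is the more negative or less positive one; for both members the reaction energy is taken between the separate, relaxed molecules of the two sides, right-hand side less left-hand side.

In the gas phase the reaction energy of the tert-butyl member is -73.3 kcal/mol and that of the 3-fluorophenyl member -70.3 kcal/mol: the tert-butyl member is lower in reaction energy by 3.0 kcal/mol.

Taken in a conductor-like polarizable continuum model of toluene, the reaction energy is -73.5 kcal/mol in the tert-butyl member's case and -70.7 kcal/mol in the 3-fluorophenyl member's: the tert-butyl member is lower in reaction energy by 2.8 kcal/mol.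

Run the 3-fluorophenyl member's reaction forwards and the tert-butyl member's backwards, on paper: the energy of that exchange is the 3-fluorophenyl member's reaction energy less the tert-butyl member's.

As the medium changes, the tert-butyl member's reaction energy shifts by -0.2 kcal/mol, the 3-fluorophenyl member's by -0.4 kcal/mol; the difference was +3.0 kcal/mol and becomes +2.8 kcal/mol: a change of 0.2 kcal/mol.

Within the class (420 counted pairs from 327 reactions), signs aside, the median is 0.6 kcal/mol for a reaction energy's shift and 0.2 kcal/mol for a difference's change, and 0.6 kcal/mol bounds the change in eight pairs out of ten; ranking is possible in the gas phase for 264 pairs: in the conductor-like model of toluene the ranking comes out the same in 237, opposite in none, too close to call in 27; this pair was itself counted.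

For a pair of the class that was not counted, carry the difference in the gas phase over unchanged; eight times out of ten the difference in the conductor-like model of toluene lies within 0.6 kcal/mol of that; of the 264 ranked pairs the ranking survives in 237; one reaction energy alone shifts by 0.6 kcal/mol in the median, at least double the 0.2 kcal/mol of a difference; agreement between the two settings is counted; the accuracy of the continuum model is a separate matter.

Held against that rule, this pair's difference changes by 0.2 kcal/mol, within the rule's 0.6 kcal/mol; the tert-butyl member stays the lower member, in the gas phase and in the conductor-like model of toluene.

How often such an estimate holds was counted on some computed cases of the class; for further cases it may hold less often.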